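Student: What happens to the atoms along the path of this reaction: `CC[N+:4](=[CH2:3])[O-:7].Fc1c(F)c(F)c([C:8]#[CH:2])c(F)c1F>>CC[N:4]1[CH2:3][C:8](c2c(F)c(F)c(F)c(F)c2F)=[CH:2][O:7]1`?

Tutor: Let us begin with the bonds, and read them off the drawing. Two bonds form, C3-C8 and O7-C2. Nothing has to be cut apart completely as drawn: C3-N4 drops to a single bond, and C8-C2, a triple bond on the left, stands as a double bond on the right.

Now the atoms themselves. On the left, N4 carries the ethyl group and a formal plus charge. It is double-bonded to the methylene carbon C3 and single-bonded to O7, which has the formal minus charge. In the other partner, C8 carries the ring with five fluorine atoms, and C2 is the terminal carbon with its hydrogen. So the methylene carbon of the nitrone joins the carbon that bears the fluorinated ring, and the oxygen joins the carbon that bears the hydrogen. On the right the formal charges are gone, and N4, C3, C8, C2 and O7 make up a ring of five atoms, with the ethyl group still on N4 and the fluorinated ring still on C8.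

The step drawn here, read from left to right, is a 1,3-dipolar cycloaddition of a nitrone to an alkyne.

The drawing tells us which atoms meet. It leaves open where the highest point of the path lies, how high it stands and how far the new bonds have come there. For those we turn to the calculation, and two settings apply to the numbers below. The level is B3LYP-D3(BJ)/def2-SVP in the gas phase, the energies are given in electronic energy and a barrier is counted from the complex of the two partners, unless something else is named. Bond orders are Wiberg bond orders in the IAO basis. Along the path the bonds change in one stage.

Where along that path does the transition state lie? The transition state comes at 41% of the stretch of the path in which the bonds change. There the atoms to watch are C3 and C8, and O7 and C2: at 41% of the stretch of the path in which the bonds change, the electronic energy at B3LYP-D3(BJ)/def2-SVP in the gas phase is 13.6 kcal/mol above the complex of the two partners, with C3-C8 at 2.28 Å (bond order 0.30), O7-C2 at 1.95 Å (0.41).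

How high does that transition state stand? The climb comes out as a 13.6 kcal/mol barrier above the complex of the two partners, in electronic energy at B3LYP-D3(BJ)/def2-SVP in the gas phase. Beside it stands a 16.5 kcal/mol barrier above the complex of the two partners, in electronic energy at ωB97M-V/def2-TZVP//B3LYP-D3(BJ)/def2-SVP in the gas phase.

How far have the forming bonds come at the transition state? At the transition state the two forming bonds stand, on average, at 32% of their change in bond order; under 40% counts as early and over 60% as late, so it is early; the per cent of the stretch measures something else, the place on the way.

Then look at C3-C8 and O7-C2 again: at 100% of the stretch of the path in which the bonds change, the electronic energy at B3LYP-D3(BJ)/def2-SVP in the gas phase is 32.8 kcal/mol below the complex of the two partners, with C3-C8 at 1.56 Å (bond order 0.95), O7-C2 at 1.39 Å (1.06). The point at 100% of that stretch is not the path's end: its energy stands 12.5 kcal/mol above the minimum at the product end of the path. The calculation gives a -45.3 kcal/mol reaction energy between the minima at the two ends of the path, in electronic energy at B3LYP-D3(BJ)/def2-SVP in the gas phase.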